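Start with the drawing, and look at what sits on the reacting atoms: `[CH:8]#[N+:1][O-:3].FC(F)(F)Oc1ccc([C:9]#[N:6])cc1>>FC(F)(F)Oc1ccc(-[c:9]2[o:3][n:1][cH:8][n:6]2)cc1`. That is the hydrogen member. Its partner `[CH:8]#[N+:1][O-:3]` carries a hydrogen on C8, and C8 is triply bonded to N1, which holds O3. In the trifluoromethyl member, `FC(F)(F)[C:8]#[N+:1][O-:3]`, a trifluoromethyl group takes that place on C8. The other molecule, `FC(F)(F)Oc1ccc([C:9]#[N:6])cc1`, is the same in both: its cyano group, C9 and N6, stands on a benzene ring with a trifluoromethoxy group para to it.

Which bonds must form? C8-N6 forms and O3-C9 forms, and a ring of five atoms closes, giving `FC(F)(F)Oc1ccc(-[c:9]2[n:6][cH:8][n:1][o:3]2)cc1` in one member and `FC(F)(F)Oc1ccc(-[c:9]2[n:6][c:8](C(F)(F)F)[n:1][o:3]2)cc1` in the other. Now you can place the change: the varied group stands on C8, an atom that gains a bond. O3-C9, the other new bond, has the group on neither of its atoms.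

So what do you ask? What does a group on C8 do to the barrier? Does it touch C8-N6 alone, or O3-C9 as well? And what happens at C8 itself?

To talk about energies you need a convention: unless something else is named, an energy here is an electronic energy at ωB97M-V/def2-TZVP on geometries from B3LYP-D3(BJ)/def2-SVP in the gas phase, and a barrier is counted from the separated molecules. Take the barrier now. In the calculation, from the hydrogen member to the trifluoromethyl member the barrier in electronic energy above the separated molecules at ωB97M-V/def2-TZVP//B3LYP-D3(BJ)/def2-SVP in the gas phase goes down by 2.2 kcal/mol, from 15.5 kcal/mol to 13.3 kcal/mol.

What do the two transition states look like? As you read the charges, note that the bond orders are of Wiberg's kind, in the IAO basis and the charges are IAO charges, at B3LYP-D3(BJ)/def2-SVP. Each transition state has its reacting atoms in a ring of five atoms. And where on the path do they stand? Here the transition state is early in both members.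

Now look at C8-N6, the bond at the changed atom. In the optimised structures, C8-N6 at the transition state of the hydrogen member, 1.99 Å, is longer than that bond at the transition state of the trifluoromethyl member, 1.94 Å. Then take O3-C9, on the carbon of the cyano group. Here O3-C9 at the transition state of the trifluoromethyl member, 2.54 Å, is longer than that bond at the transition state of the hydrogen member, 2.37 Å.

What about the charge at the changed atom? At C8, the charge on C8 at the transition state of the trifluoromethyl member, 0.04 e, is more positive than that at the transition state of the hydrogen member, -0.05 e. Now the oxygen and the cyano group: the two members are about the same in the charge on O3, the charge on N6 and the charge on C9, all at the transition state.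

Where does each step end? In the calculation, the reaction energy in electronic energy between the separate, relaxed molecules of the two sides at ωB97M-V/def2-TZVP//B3LYP-D3(BJ)/def2-SVP in the gas phase for the trifluoromethyl member, -65.3 kcal/mol, is lower than that for the hydrogen member, -60.8 kcal/mol. A second pair of barriers can stand beside the first: the barrier in electronic energy above the separated molecules at B3LYP-D3(BJ)/def2-SVP in the gas phase for the trifluoromethyl member, 9.5 kcal/mol, is lower than that for the hydrogen member, 11.8 kcal/mol.

And the O3-C9 distance at the transition state: how does it go with the barrier in this pair?

In this pair the lower barrier in electronic energy above the separated molecules at ωB97M-V/def2-TZVP//B3LYP-D3(BJ)/def2-SVP in the gas phase goes with the longer O3-C9 distance at the transition state.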